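The bonds that have to change in `COB(OC)[C@@H]1[C@@H](C)[C@@H:2]2[CH:1]=[N:5][C@H:3]1[N:9]=[N:7]2>>COB(OC)[C@@H]1[C@@H](C)[CH:2]=[CH:1][N:5]=[CH:3]1.[N:7]#[N:9]` are C2-N7 and N9-C3, which both break, and no bond forms between atoms that were apart. As drawn, from left to right, this step is a retro-Diels-Alder loss of dinitrogen from the bicyclic adduct of an azine and an alkene. The reactant `COB(OC)[C@H]1[C@H:3]2[N:5]=[CH:1][C@H:2]([N:7]=[N:9]2)[C@@H]1C` is a bicycle with C2 and C3 as bridgeheads, each bearing one hydrogen and joined by three bridges of two atoms each. One bridge is the N7-N9 double bond, with N7 on C2 and N9 on C3. Another is the C1-N5 double bond, with C1 on C2 and N5 on C3. The third is a pair of saturated carbons: the one bonded to C3 carries a dimethoxyboryl group, and the one bonded to C2 carries a methyl group. The products are dinitrogen `[N:7]#[N:9]`, in which N7-N9 is a triple bond, and the monocycle `COB(OC)[C@H]1[CH:3]=[N:5][CH:1]=[CH:2][C@@H]1C`, a six-membered ring that holds N5. In that ring C2-C1 rises to a double bond, C3-N5 rises to a double bond, and N5-C1 drops to a single bond. The geometries come from B3LYP-D3(BJ)/def2-SVP; the barriers, electronic energies in the gas phase, count from the reactant at its lowest located minimum. This step's barrier reads 8.1 kcal/mol at B3LYP/def2-SVP and 8.5 kcal/mol at B3LYP-D3(BJ)/def2-SVP, a move by +0.4 kcal/mol. Over 376 steps of the class, computed alike, that change has a median of +0.3 kcal/mol; its middle eight tenths run from +0.1 kcal/mol to +0.6 kcal/mol: this step lies inside that span. The class's median move is small, +0.3 kcal/mol, so it is the allowance that counts; for a next step of this class computed alike, add the class's median to its barrier at B3LYP/def2-SVP and allow 0.3 kcal/mol either way for the barrier at B3LYP-D3(BJ)/def2-SVP: of the steps counted, eight of ten or more bear that out. This step itself: 8.1 kcal/mol at B3LYP/def2-SVP against 8.5 kcal/mol at B3LYP-D3(BJ)/def2-SVP, 0.4 kcal/mol apart; with the median added 8.4 kcal/mol, 0.1 kcal/mol apart: within the allowance. This step belongs to the 376 steps counted.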